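Student: In `N[CH:5]=[O:6].[H]/N=[CH:4]/[NH:9]N>>[H]/N=[CH:4]/[O:6][CH:5](N)[NH:9]N`, which bonds have to be made and broken, what sits at the atoms involved, and how high is the barrier?

Tutor: N9-C5 and C4-O6 have to be made, N9-C4 has to be broken, and C5-O6 drops to a single bond. The steps of one class all share one pattern of changing bonds between the same elements; in this step a carbon-nitrogen bond forms, a carbon-oxygen bond forms, a carbon-nitrogen bond breaks and a carbon-oxygen double bond becomes a single bond; the members are steps that start from two molecules, taken from a public data set and computed anew. The class takes in which changing bonds share an atom and leaves out all else in a structure; in size the members go up to 10 non-hydrogen atoms.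

Take the two molecules in turn. The one written on the left, `N[CH:5]=[O:6]`, is formamide: C5 carries one hydrogen and an amino group and is double-bonded to O6. The other, `[H]/N=[CH:4]/[NH:9]N`, is an open chain of four heavy atoms. C4 carries one hydrogen, is double-bonded to a nitrogen that bears a hydrogen of its own, and is single-bonded to N9. N9 carries one hydrogen and a terminal amino group. Both molecules are neutral as drawn. The new partner of C4 is O6, in place of N9, and the new partner of N9 is C5. At the saddle point the reacting atoms N9, C5, O6 and C4 form a ring of four atoms. The product, `[H]/N=[CH:4]/[O:6][CH:5](N)[NH:9]N`, is one open chain in which O6 bridges C4 and C5, and C5 now has four neighbours: its hydrogen, its amino group, O6 and N9.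

In this class two molecules meet at the saddle point; its barriers here are measured from the separated molecules, at B3LYP-D3(BJ)/def2-SVP, on that level's own geometries and harmonic frequencies, each gas ideal at 1 atm, 298.15 K. A Gibbs free energy of activation adds to the electronic barrier the changes in zero-point energy, thermal enthalpy and, times minus the temperature, entropy. For this step the calculation gives 51.4 kcal/mol in electronic energy and 66.1 kcal/mol in free energy: its correction is +14.7 kcal/mol. Taken alone the entropy term amounts to +14.4 kcal/mol; joining two freely moving molecules into one unit at the saddle point trades translation and rotation for vibration. Four in five of 120 counted steps of the class show a correction from +11.8 kcal/mol to +15.4 kcal/mol, median +14.0 kcal/mol; this step's correction lies inside that range. On a further step of the class add 14.0 kcal/mol to the electronic barrier and keep a margin of 2.2 kcal/mol: that held in at least four of five counted steps. Applied here the rule yields 65.4 kcal/mol, the calculation 66.1 kcal/mol; that leaves 0.7 kcal/mol, which is inside the margin.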